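The azide `[N-:7]=[N+:6]=[N:1]c1ccc(F)cc1` carries a para-fluorophenyl ring on N1, while N7 is its free terminal nitrogen and N6 sits between them. The alkyne `C[C:3]#[C:4]C=O` bears a methyl group on C3 and an aldehyde group on C4. In the product `C[c:3]1[c:4](C=O)[n:7][n:6][n:1]1-c1ccc(F)cc1` the bonds N1-C3 and N7-C4 are new, so the aryl-bearing nitrogen ends up next to the methyl-bearing carbon and a triazole ring is closed.

How high should the climb be? The forecaster reasoned that the aldehyde group polarises the alkyne toward C4. It mistook the terminal nitrogen for the nucleophilic end of the azide, which is really N1, and C4 for the electrophilic carbon of the alkyne, which is really C3, and on that basis thought that joining the terminal nitrogen to C4 would be the electronically suited pairing. The fluorophenyl group was expected to slow the addition slightly, and the contact of methyl and aryl groups was expected to add something to the cost. The release of energy should be strongly negative in the forecaster's view, since a triple bond and a cumulated azide would be traded for two single bonds and a triazole ring.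

A convention comes before any number: energies are given in electronic energy at ωB97M-V/def2-TZVP//B3LYP-D3(BJ)/def2-SVP in the gas phase, unless something else is named, and a barrier is counted from the separated molecules. At the five-membered ring of reacting atoms the calculation finds an 18.7 kcal/mol barrier in electronic energy above the separated molecules at ωB97M-V/def2-TZVP//B3LYP-D3(BJ)/def2-SVP in the gas phase. On the height of this saddle point, the blind forecast of 20.0 kcal/mol for the barrier in electronic energy above the separated molecules at ωB97M-V/def2-TZVP//B3LYP-D3(BJ)/def2-SVP in the gas phase lies 1.3 kcal/mol over the calculated value and counts as a hit. The blind forecast of -56.0 kcal/mol for the reaction energy in electronic energy between the separate, relaxed molecules of the two sides at ωB97M-V/def2-TZVP//B3LYP-D3(BJ)/def2-SVP in the gas phase lies 20.5 kcal/mol over the calculated value.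

What does the kind of energy do to this number? With vibrations in their ground state included, going from electronic energy to electronic energy with zero-point energy at B3LYP-D3(BJ)/def2-SVP in the gas phase moves the barrier, counted from the separated molecules, by 0.8 kcal/mol, which counts as about the same. The enthalpy of activation is the difference in heat content between the saddle point and the starting molecules, thermal energy included. For that quantity, going from electronic energy to enthalpy at B3LYP-D3(BJ)/def2-SVP in the gas phase moves the barrier, counted from the separated molecules, by 0.4 kcal/mol, which counts as about the same. The next stage is the free energy, where going from electronic energy to free energy (harmonic, 1 atm) at B3LYP-D3(BJ)/def2-SVP in the gas phase raises the barrier, counted from the separated molecules, by 13.4 kcal/mol. Treating the low modes after Grimme leads to a 33.0 kcal/mol barrier in free energy (low modes after Grimme, 1 atm) above the separated molecules at ωB97M-V/def2-TZVP//B3LYP-D3(BJ)/def2-SVP in the gas phase. Changing the standard state of the harmonic value leaves a 30.3 kcal/mol barrier in free energy (harmonic, 1 M) above the separated molecules at ωB97M-V/def2-TZVP//B3LYP-D3(BJ)/def2-SVP in the gas phase.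

What do other levels make of the same geometries? Set side by side, the barrier in electronic energy above the separated molecules in the gas phase, always with the saddle point and the minima on both sides as optimised at B3LYP-D3(BJ)/def2-SVP, comes to 13.8 kcal/mol at B3LYP-D3(BJ)/def2-SVP, 12.1 kcal/mol at B3LYP-D3(BJ)/6-31G(d), 16.8 kcal/mol at B3LYP-D3(BJ)/def2-TZVP and 18.7 kcal/mol at ωB97M-V/def2-TZVP. Against the geometry's own level, going from B3LYP-D3(BJ)/def2-SVP to B3LYP-D3(BJ)/6-31G(d)//B3LYP-D3(BJ)/def2-SVP, in electronic energy in the gas phase, lowers the barrier, counted from the separated molecules, by 1.7 kcal/mol. With the other basis, going from B3LYP-D3(BJ)/def2-SVP to B3LYP-D3(BJ)/def2-TZVP//B3LYP-D3(BJ)/def2-SVP, in electronic energy in the gas phase, raises the barrier, counted from the separated molecules, by 3.0 kcal/mol.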